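Which bonds are made and which are broken in `CCC(=O)[C:7]1=[C:4](c2ccccc2)[CH2:5][C:8](=[O:6])[CH2:2]1>>CCC(=O)[C:7]([C:4](c1ccccc1)=[CH2:5])=[CH2:2].[C-:8]#[O+:6]`?

Two bonds have to break, C5-C8 and C2-C8, and no two atoms that are unbonded on the left are joined on the right. As drawn, from left to right, this step is a cheletropic loss of carbon monoxide from a cyclic ketone to a diene. Take the left side. The reactant is a cyclic ketone whose ring holds five carbon atoms. Within that ring, C8 is the carbonyl carbon, double-bonded to O6. Its two ring neighbours, C5 and C2, are methylene carbons, each with two hydrogens. C5 is bonded to C4, C2 is bonded to C7, and C4 and C7 share the double bond of the ring. C4 carries a phenyl group. C7 carries a propanoyl group, an ethyl chain on a carbonyl carbon, and that carbonyl carbon is bonded directly to C7.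

The right side has two molecules. One is carbon monoxide, made up of C8 and O6 alone. The C8-O6 bond is drawn there as a triple bond, with a formal negative charge on C8 and a formal positive charge on O6. The other molecule is an open-chain diene with the four-carbon backbone C2, C7, C4, C5 and no ring other than the phenyl group. C5-C4 rises to a double bond, C7-C2 rises to a double bond, and C4-C7 drops to a single bond. C2 and C5 are the two methylene ends of the diene, and each keeps its two hydrogens.

Each reaction energy is taken between the separate, relaxed molecules of the two sides; both levels are run on one set of geometries, from B3LYP-D3(BJ)/def2-SVP; all energies are electronic energies in the gas phase. This step's reaction energy is 28.7 kcal/mol at B3LYP/def2-SVP and 32.1 kcal/mol at B3LYP-D3(BJ)/def2-SVP, a shift of +3.4 kcal/mol. Over 454 counted steps of this class, the median shift is +3.7 kcal/mol, with eight of ten between +2.7 kcal/mol and +4.2 kcal/mol; this step, one of those counted, lies inside that span. As to a further step of the class, add 3.7 kcal/mol to its reaction energy at B3LYP/def2-SVP to estimate the one at B3LYP-D3(BJ)/def2-SVP; 1.0 kcal/mol is the margin, as far as that span reaches from the median; the margin is on the shift between the two levels alone, not on how accurate either level is. This step by the rule: 28.7 kcal/mol plus 3.7 kcal/mol comes to 32.4 kcal/mol, where B3LYP-D3(BJ)/def2-SVP gives 32.1 kcal/mol; the two values lie 0.3 kcal/mol apart, inside the margin. With the geometries unchanged, a better level, ωB97M-V/def2-TZVP, gives this step a reaction energy of +26.1 kcal/mol.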